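`CNC(=O)[c:11]1[n:2][n:8][cH:4][n:9][n:6]1.C[C:7]#[CH:1]`

Bonds to make in this step: C11-C7 and C4-C1, as drawn in `CNC(=O)[c:11]1[n:2][n:8][cH:4][n:9][n:6]1.C[C:7]#[CH:1]>>CNC(=O)[C@@:11]12[N:2]=[N:8][C@@H:4]([N:9]=[N:6]1)[CH:1]=[C:7]2C`. The ring of `CNC(=O)[c:11]1[n:2][n:8][cH:4][n:9][n:6]1` runs C11, N2, N8, C4, N9, N6, with the methylamide group on C11 and a hydrogen on C4. The alkyne `[CH:1]#[C:7]C` brings C7, which carries the methyl group, and C1, which carries a hydrogen. In the drawn product, C11-N2, C11-N6, N8-C4 and N9-C4 each drop to a single bond, while N2-N8 and N6-N9 each rise to a double bond. C7-C1 is drawn triple in the alkyne and double in the product. C11 and C4 end up as bridgeheads, joined by three bridges of two atoms each.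

The step drawn here, read from left to right, is a Diels-Alder reaction of an azine with an alkyne.

This step has one saddle point, and its barrier can be quoted as several correct numbers. How high is it? In which kind of energy, and counted from where?

Convention for these notes: what follows is electronic energy at ωB97M-V/def2-TZVP on geometries from B3LYP-D3(BJ)/def2-SVP in the gas phase, with each barrier counted from the separated molecules, wherever nothing else is named. The calculation gives the step a barrier of 14.5 kcal/mol at ωB97M-V/def2-TZVP//B3LYP-D3(BJ)/def2-SVP in the gas phase, in electronic energy, above the separated molecules.

Now go through the kinds of energy, one at a time. Computed with zero-point energy, the step has a barrier of 15.8 kcal/mol at ωB97M-V/def2-TZVP//B3LYP-D3(BJ)/def2-SVP in the gas phase, in electronic energy with zero-point energy, above the separated molecules. Going from electronic energy to electronic energy with zero-point energy at B3LYP-D3(BJ)/def2-SVP in the gas phase raises the barrier, counted from the separated molecules, by 1.3 kcal/mol.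

Enthalpy is the next kind, and the step has a barrier of 14.9 kcal/mol at ωB97M-V/def2-TZVP//B3LYP-D3(BJ)/def2-SVP in the gas phase, in enthalpy, above the separated molecules. Going from electronic energy to enthalpy at B3LYP-D3(BJ)/def2-SVP in the gas phase moves the barrier, counted from the separated molecules, by 0.4 kcal/mol: the two values count as about the same.

In free energy the saddle point stands at a barrier of 28.2 kcal/mol at ωB97M-V/def2-TZVP//B3LYP-D3(BJ)/def2-SVP in the gas phase, in free energy (harmonic, 1 atm), above the separated molecules. Going from electronic energy to free energy (harmonic, 1 atm) at B3LYP-D3(BJ)/def2-SVP in the gas phase raises the barrier, counted from the separated molecules, by 13.7 kcal/mol.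

Note on the low modes: the treatment after Grimme gives each vibration an entropy between that of a harmonic oscillator and that of a free rotor, closer to the rotor the softer the vibration, and it leaves zero-point energy and enthalpy harmonic. Treated that way, the step has a barrier of 28.2 kcal/mol at ωB97M-V/def2-TZVP//B3LYP-D3(BJ)/def2-SVP in the gas phase, in free energy (low modes after Grimme, 1 atm), above the separated molecules.

The standard state is the last thing to change. The harmonic treatment now gives a barrier of 26.3 kcal/mol at ωB97M-V/def2-TZVP//B3LYP-D3(BJ)/def2-SVP in the gas phase, in free energy (harmonic, 1 M), above the separated molecules. The treatment after Grimme gives a barrier of 26.3 kcal/mol at ωB97M-V/def2-TZVP//B3LYP-D3(BJ)/def2-SVP in the gas phase, in free energy (low modes after Grimme, 1 M), above the separated molecules. Going from electronic energy to free energy (low modes after Grimme, 1 M) at B3LYP-D3(BJ)/def2-SVP in the gas phase raises the barrier, counted from the separated molecules, by 11.8 kcal/mol.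

Next, the starting point of the count. The reactant end of the path is a minimum of its own, the complex of the two partners. The saddle point has a barrier of 21.3 kcal/mol at ωB97M-V/def2-TZVP//B3LYP-D3(BJ)/def2-SVP in the gas phase, in electronic energy, above the complex of the two partners. The free-energy count from that complex comes to a barrier of 23.7 kcal/mol at ωB97M-V/def2-TZVP//B3LYP-D3(BJ)/def2-SVP in the gas phase, in free energy (low modes after Grimme, 1 M), above the complex of the two partners.

How far apart do the two zeros lie? Counted from the complex of the two partners the barrier in electronic energy at B3LYP-D3(BJ)/def2-SVP in the gas phase is 9.2 kcal/mol higher than counted from the separated molecules. One caution: in a basis of this size each partner borrows the other's basis functions once the two are close, which lowers the complex and the transition state by a few kcal/mol against the separated molecules (basis-set superposition).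

That leaves the other end of the path, the product `CNC(=O)[C@]12N=N[C@H](C=C1C)N=N2`. The step has a reaction energy of -33.0 kcal/mol at B3LYP-D3(BJ)/def2-SVP in the gas phase, in electronic energy, between the minima at the two ends of the path. It has a reaction energy of -35.0 kcal/mol at ωB97M-V/def2-TZVP//B3LYP-D3(BJ)/def2-SVP in the gas phase, in electronic energy, between the minima at the two ends of the path.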